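`[Ni:6]([Cl:3])(<-[C:5]1N(C)C(C)=C(N1C)C)[CH2:1][CH2:4]c1c(Cl)cc(/C=C2\Cc3c(C2=O)cccc3)cc1`

Cl3, C5 and C1 sit next to Ni6. Here is the step I have to read: `[Ni:6]([Cl:3])(<-[C:5]1N(C)C(C)=C(N1C)C)[CH2:1][CH2:4]c1c(Cl)cc(/C=C2\Cc3c(C2=O)cccc3)cc1>>[NiH:6]<-1(<-[C:5]2N(C)C(=C(N2C)C)C)(<-[CH2:1]=[CH:4]1c1c(Cl)cc(/C=C2\Cc3ccccc3C2=O)cc1)[Cl:3]`. The ligands on Ni6 at the start include a tetramethyl imidazolylidene carbene and chloride. The carbene ring is five-membered, and C5 stands between its nitrogen atoms. C1 is a methylene carbon, bonded to Ni6 and to C4. C4 carries H4 and an aryl ring. That ring holds a chloro group beside its link to C4. It also holds a side chain, an alkene that leads to a five-membered ketone ring fused to benzene. I set that far end aside and look at the metal again. The step is the loss of a beta hydrogen from a nickel alkyl to the metal. As the drawing has it, Ni6-H4 forms, and C4-H4 breaks; C4 joins Ni6 as part of the bound alkene. OrbMol v2 (a neural network potential) gave both geometries and energies.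

Now I list what the drawing leaves open. Does anything touch Ni6 at the start that I cannot see? Which ligands stand across the metal from one another? Which spin state do I take? The drawing omits it, but at the start H4 and C4 are already held by Ni6, an agostic contact. At the start C1 stands across Ni6 from C5, at the end the former H4 from Cl3, and no rearranged form was computed. All three points were computed with paired spins, as a singlet.

I follow H4 now. How far does it travel on its way to Ni6? Before the step Ni6-H4 is 1.64 Å, at the saddle point 1.45 Å, after the step 1.45 Å. C4-H4 is 1.21 Å before the step, and Ni6-C4 is 2.13 Å before the step. The saddle-point length of C4-H4 is left out, as the method fixes it less well.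

Next I take the carbon chain. Does C1-C4 reach its alkene length by the saddle point? C1-C4 measures 1.39 Å at the saddle point, against 1.48 Å before the step and 1.36 Å after the step. Does C1 keep its hold on Ni6? Before the step Ni6-C1 is 1.88 Å, at the saddle point 2.01 Å.

The other ligands come after that. Does the carbene carbon stay on Ni6, and does Cl3? At the transition state Ni6-C5 comes to 1.90 Å; it is 1.96 Å before the step and 1.86 Å after the step. Before the step Ni6-Cl3 is 2.18 Å, at the saddle point 2.23 Å, after the step 2.26 Å. What happens to the angle at the metal? The angle C1-Ni6-Cl3 is 97° before the step, 91° in the transition structure and 85° after the step.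

I am ready for the energies. OrbMol v2 was fitted to ωB97M-V/def2-TZVPD, and a small network taught at that level on similar steps corrected its electronic energies. How tall is the climb, and where does the step end? Barriers count from the starting form, in gas-phase electronic energy. I start with a climb of 3.7 kcal/mol to the saddle point. The barrier comes from one initial conformer. The end lies 2.6 kcal/mol above the start.

One question is left for me. Does the way back survive as a real barrier? Zero-point energy is missing from the electronic energies, while a hydrogen moves in this step. The reverse barrier stays below one kcal/mol once zero-point energy is added. One barrier of the step, forward or back, is near the error of the method. The remaining steps of the cycle were not computed.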